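`CCC/[CH:5]=[CH:8]/[O:9][CH2:4][C:3]#[CH:1]>>CCC[C@H:5]([CH:1]=[C:3]=[CH2:4])[CH:8]=[O:9]`

`CCOC(=O)/[CH:5]=[CH:8]/[O:9][CH2:4][C:3]#[CH:1]>>CCOC(=O)[C@H:5]([CH:1]=[C:3]=[CH2:4])[CH:8]=[O:9]`

As drawn, from left to right, either reaction is a propargyl Claisen-type [3,3]-sigmatropic rearrangement to an allene.

What stays the same in the propyl member and the ethoxycarbonyl member is the working part of the molecule. Each is an ether whose oxygen, O9, holds two carbons: C8 and the methylene carbon C4. C8 is double-bonded to C5. C4 carries an alkyne, C3-C1, with a hydrogen on its end carbon, C1. The reacting atoms, C5, C8, O9, C4, C3 and C1, form a ring of six atoms at the transition state. In both reactions one new bond forms, C5-C1, and one breaks, O9-C4. The rest of the chain reshuffles: C8-O9 rises to a double bond, C5-C8 drops to a single bond, C4-C3 rises to a double bond, and C3-C1 goes from triple to double. The one change between the two reactions is the group on C5: a propyl chain in the propyl member, an ethoxycarbonyl group in the ethoxycarbonyl member. C5 is an atom that gains a bond, and the group sits directly on it. Each product is an aldehyde with C8 as its carbonyl carbon. There C5 carries that aldehyde, the allene C1-C3-C4, a hydrogen and the group that varies.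

For either member a barrier is the height above the reactant at its lowest located minimum; gaps of 1.0 kcal/mol or less are left uncalled; one set of geometries, from B3LYP-D3(BJ)/def2-SVP, serves both levels; every barrier below is an electronic energy in the gas phase.

The propyl member's barrier stands at 26.8 kcal/mol and the ethoxycarbonyl member's at 30.2 kcal/mol at B3LYP-D3(BJ)/def2-SVP: the propyl member has the lower barrier, by 3.4 kcal/mol.

At B3LYP-D3(BJ)/def2-TZVP the calculation gives 25.8 kcal/mol for the propyl member and 29.0 kcal/mol for the ethoxycarbonyl member; between the two lies a gap of 3.2 kcal/mol, the propyl member being the lower.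

The propyl member's barrier moves by -1.0 kcal/mol from B3LYP-D3(BJ)/def2-SVP to B3LYP-D3(BJ)/def2-TZVP, the ethoxycarbonyl member's by -1.2 kcal/mol: the gap (the ethoxycarbonyl member's barrier less the propyl member's) goes from +3.4 kcal/mol to +3.2 kcal/mol and so moves by 0.2 kcal/mol.

For the 79 pairs counted in this class, which 54 reactions make up, 1.2 kcal/mol is the median size of a barrier's move and 0.3 kcal/mol that of a gap's; eight of ten gaps move by 0.4 kcal/mol or less; the order that is called at B3LYP-D3(BJ)/def2-SVP, in 64 pairs, stands at B3LYP-D3(BJ)/def2-TZVP in 64, is turned round in none and is too close to call in none; this pair is among those counted.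

Where a further pair of the class comes in, the gap at B3LYP-D3(BJ)/def2-SVP stands for the gap at B3LYP-D3(BJ)/def2-TZVP, give or take 0.4 kcal/mol in eight cases of ten; against a gap's 0.3 kcal/mol, a barrier's own median move is 1.2 kcal/mol: twice as much or more; how true either level is lies outside these numbers.

For this pair the gap's move is 0.2 kcal/mol: within the 0.4 kcal/mol that covers eight cases of ten; the order of the two holds, with the propyl member the lower at B3LYP-D3(BJ)/def2-SVP as at B3LYP-D3(BJ)/def2-TZVP.

How often such an estimate holds was counted on some computed cases of the class; for further cases it may hold less often.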